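Two bonds have to be made in `Clc1ccccc1[N:4]=[N+:1]=[N-:8].C[C:7]#[C:2]C(F)F>>C[c:7]1[n:4](-c2ccccc2Cl)[n:1][n:8][c:2]1C(F)F`: N4-C7 and N8-C2. As drawn, none has to be broken outright. N4 is the azide nitrogen that carries the chlorophenyl ring, and it ends up joined to C7, the alkyne carbon with the methyl group. N8, the terminal nitrogen of the azide, ends up joined to C2, the alkyne carbon with the difluoromethyl group. The product holds a five-membered ring of three nitrogens and two carbons, and the chlorophenyl ring, the methyl group and the difluoromethyl group all stand on it.

As drawn, from left to right, this step is a 1,3-dipolar cycloaddition of an azide to an alkyne.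

The saddle point and the minima on both sides were optimised at B3LYP-D3(BJ)/def2-SVP in gas phase, and every other level below is a single point on those structures. How high is the barrier, and how far does its number differ from one level to the next? What reaction energy goes with each level?

Unless something else is named, an energy here is an electronic energy at B3LYP-D3(BJ)/def2-SVP in the gas phase and a barrier is counted from the complex of the two partners. Start with the level of the optimisation. There the calculation arrives at a barrier that comes to 20.1 kcal/mol above the complex of the two partners, in electronic energy at B3LYP-D3(BJ)/def2-SVP in the gas phase. Beside that barrier stands a reaction energy of -66.5 kcal/mol between the minima at the two ends of the path, in electronic energy at B3LYP-D3(BJ)/def2-SVP in the gas phase.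

The first single point keeps the basis set and leaves off the dispersion term. It yields a barrier that comes to 19.2 kcal/mol above the complex of the two partners, in electronic energy at B3LYP/def2-SVP//B3LYP-D3(BJ)/def2-SVP in the gas phase, and with it comes a reaction energy of -66.4 kcal/mol between the minima at the two ends of the path, in electronic energy at B3LYP/def2-SVP//B3LYP-D3(BJ)/def2-SVP in the gas phase. At B3LYP-D3(BJ)/def2-SVP, in electronic energy, the D3(BJ) dispersion term moves the barrier, counted from the complex of the two partners, by 0.9 kcal/mol: the two values count as about the same.

The next single point restores the dispersion term and changes the basis set alone. Here the structures carry a barrier that comes to 17.9 kcal/mol above the complex of the two partners, in electronic energy at B3LYP-D3(BJ)/6-31G(d)//B3LYP-D3(BJ)/def2-SVP in the gas phase, paired with a reaction energy of -68.3 kcal/mol between the minima at the two ends of the path, in electronic energy at B3LYP-D3(BJ)/6-31G(d)//B3LYP-D3(BJ)/def2-SVP in the gas phase. Going from B3LYP-D3(BJ)/def2-SVP to B3LYP-D3(BJ)/6-31G(d)//B3LYP-D3(BJ)/def2-SVP, in electronic energy in the gas phase, lowers the barrier, counted from the complex of the two partners, by 2.2 kcal/mol.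

A second functional then enters on that same basis set. Its single point yields a barrier that comes to 22.1 kcal/mol above the complex of the two partners, in electronic energy at M06-2X/6-31G(d)//B3LYP-D3(BJ)/def2-SVP in the gas phase, and the two ends of the path stand apart by a reaction energy of -73.0 kcal/mol between the minima at the two ends of the path, in electronic energy at M06-2X/6-31G(d)//B3LYP-D3(BJ)/def2-SVP in the gas phase. Going from B3LYP-D3(BJ)/def2-SVP to M06-2X/6-31G(d)//B3LYP-D3(BJ)/def2-SVP, in electronic energy in the gas phase, raises the barrier, counted from the complex of the two partners, by 2.0 kcal/mol.

The last single point keeps that second functional and changes the basis set once again. It yields a barrier that comes to 24.9 kcal/mol above the complex of the two partners, in electronic energy at M06-2X/def2-TZVP//B3LYP-D3(BJ)/def2-SVP in the gas phase, together with a reaction energy of -66.7 kcal/mol between the minima at the two ends of the path, in electronic energy at M06-2X/def2-TZVP//B3LYP-D3(BJ)/def2-SVP in the gas phase. Going from B3LYP-D3(BJ)/def2-SVP to M06-2X/def2-TZVP//B3LYP-D3(BJ)/def2-SVP, in electronic energy in the gas phase, raises the barrier, counted from the complex of the two partners, by 4.8 kcal/mol.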